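Which groups sit on the reacting atoms? In `CC(=O)[C:8]#[N+:9][O-:2]` the carbon C8 carries an acetyl group and is joined through N9 to the oxygen O2, which bears the formal negative charge. In `CCS[CH:1]=[CH2:3]` the carbon C1 carries the ethylthio group, and C3 is an unsubstituted methylene end.

Which bonds must change to reach `CCS[C@H:1]1[C:8](C(C)=O)=[N:9][O:2][CH2:3]1`? C8-C1 forms and O2-C3 forms. C1-C3 drops to a single bond, and C8-N9 drops to a double bond. At the transition state the reacting atoms make a ring of five.

What would one expect from the structures alone? The forecaster reasoned that two pi bonds are exchanged for two sigma bonds, so the reaction energy should be strongly negative. It reasoned that the acetyl group pulls density out of the dipole and that the sulfur feeds density into the alkene. The forecaster thought that this pairing should ease the climb against an unactivated pair, but it expected the two substituents meeting at the new carbon-carbon bond to take some of that back.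

How high is the climb? A convention comes before any energy: barriers are counted from the separated molecules; unless something else is named they are given in electronic energy, in the gas phase, at ωB97M-V/def2-TZVP//B3LYP-D3(BJ)/def2-SVP. The calculation gives a 15.3 kcal/mol barrier in electronic energy above the separated molecules at ωB97M-V/def2-TZVP//B3LYP-D3(BJ)/def2-SVP in the gas phase. On this height, the blind forecast of 12.5 kcal/mol for the barrier in electronic energy above the separated molecules at ωB97M-V/def2-TZVP//B3LYP-D3(BJ)/def2-SVP in the gas phase came out 2.8 kcal/mol too low. The product side lies at a -51.6 kcal/mol reaction energy in electronic energy between the separate, relaxed molecules of the two sides at ωB97M-V/def2-TZVP//B3LYP-D3(BJ)/def2-SVP in the gas phase. The blind forecast of -42.0 kcal/mol for the reaction energy in electronic energy between the separate, relaxed molecules of the two sides at ωB97M-V/def2-TZVP//B3LYP-D3(BJ)/def2-SVP in the gas phase came out 9.6 kcal/mol too high.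

What does the kind of energy do to the same saddle point? With vibrations included, going from electronic energy to electronic energy with zero-point energy at B3LYP-D3(BJ)/def2-SVP in the gas phase raises the barrier, counted from the separated molecules, by 1.1 kcal/mol. Going from electronic energy to enthalpy at B3LYP-D3(BJ)/def2-SVP in the gas phase moves the barrier, counted from the separated molecules, by 0.4 kcal/mol, which counts as about the same. The harmonic free energy comes out as a 29.9 kcal/mol barrier in free energy (harmonic, 1 atm) above the separated molecules at ωB97M-V/def2-TZVP//B3LYP-D3(BJ)/def2-SVP in the gas phase.

What is the treatment of low modes after Grimme? Each vibration's entropy is placed between that of a harmonic oscillator and that of a free rotor, closer to the rotor the softer the vibration, while zero-point energy and enthalpy stay harmonic. Treated this way, the step has a 30.4 kcal/mol barrier in free energy (low modes after Grimme, 1 atm) above the separated molecules at ωB97M-V/def2-TZVP//B3LYP-D3(BJ)/def2-SVP in the gas phase. Changing the standard state leaves a 28.5 kcal/mol barrier in free energy (low modes after Grimme, 1 M) above the separated molecules at ωB97M-V/def2-TZVP//B3LYP-D3(BJ)/def2-SVP in the gas phase.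

From where is the count taken? The two partners can also start as a complex, and from that zero the step shows a 20.6 kcal/mol barrier in electronic energy above the complex of the two partners at ωB97M-V/def2-TZVP//B3LYP-D3(BJ)/def2-SVP in the gas phase. In the Grimme free energy the same start gives a 22.8 kcal/mol barrier in free energy (low modes after Grimme, 1 atm) above the complex of the two partners at ωB97M-V/def2-TZVP//B3LYP-D3(BJ)/def2-SVP in the gas phase. As for the distance between the two zeros, counted from the complex of the two partners the barrier in electronic energy at B3LYP-D3(BJ)/def2-SVP in the gas phase is 7.6 kcal/mol higher than counted from the separated molecules. The depth of the complex is no sharp number here: in a double-zeta basis close partners borrow each other's basis functions, and that lowers both the complex and the transition state by a few kcal/mol against the separated molecules.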